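The forecaster in this case saw the structures, the bonds that change, the level, the medium and what was asked, and it saw no number of the calculation. The step is drawn as `CN(C)C(=O)C[C@:8](C)([CH3:3])[Se@:2](C)=[O:1]>>CN(C)C(=O)C[C:8](C)=[CH2:3].C[Se:2][OH:1]`. The step drawn here, read from left to right, is a selenoxide syn elimination.

In the reactant `CN(C)C(=O)CC(C)(C)[Se@](C)=O`, C8 carries Se2, a methyl group, a methylene that leads to the dimethylamide group, and C3, which is a second methyl group. Se2 carries a methyl group of its own and a doubly bonded O1. H3 is one of the hydrogens on C3. As drawn, H3-O1 forms, and H3-C3 and C8-Se2 break. The products are the alkene `[CH2:3]=[C:8](C)CC(=O)N(C)C`, with a double bond between C3 and C8, and `C[Se:2][OH:1]`, in which Se2 carries a now singly bonded O1 and O1 carries the former H3.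

From these structures the forecaster reasoned that O1 would pull H3 off C3 in one internal movement. It thought that no outside base would be needed. The forecaster judged that a tertiary carbon such as C8 should let the elimination go readily. It reasoned that the two alkyl substituents on C8 should stabilize the forming double bond. It thought the dimethylamide group too remote to have much electronic influence. The forecaster inferred a single figure for the barrier from this reasoning. For the transition state the forecaster pictured C8-Se2 stretched but unbroken. It expected the hydrogen to stand roughly midway between C3 and O1. It guessed one distance for C8-Se2 and one for H3-C3. It assumed balanced bond changes, and it concluded that the transition state should be central.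

The setting, unless another is named: electronic energy, ωB97M-V/def2-TZVP//B3LYP-D3(BJ)/def2-SVP, the gas phase, with a barrier measured from the reactant at its lowest located minimum. The calculation arrives at a barrier of 25.4 kcal/mol at ωB97M-V/def2-TZVP//B3LYP-D3(BJ)/def2-SVP in the gas phase, in electronic energy, above the reactant at its lowest located minimum. The blind forecast of 21.0 kcal/mol for the barrier in electronic energy above the reactant at its lowest located minimum at ωB97M-V/def2-TZVP//B3LYP-D3(BJ)/def2-SVP in the gas phase lies 4.4 kcal/mol under the calculated value. For the step as a whole, the computed result is a reaction energy of 4.2 kcal/mol at ωB97M-V/def2-TZVP//B3LYP-D3(BJ)/def2-SVP in the gas phase, in electronic energy, between the separate, relaxed molecules of the two sides.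

Next comes the geometry. The hydrogen in transit starts with H3-C3 at 1.10 Å at the reactant end of the path, and the saddle point has H3-C3 at 1.34 Å at the transition state. The forecast of 1.35 Å for H3-C3 is 0.01 Å longer than the calculated value and counts as a hit. The carbon-selenium bond starts as C8-Se2 at 2.08 Å at the reactant end of the path, and the saddle point has C8-Se2 at 2.55 Å at the transition state. The forecast of 2.40 Å for C8-Se2 is 0.15 Å shorter than the calculated value and counts as a hit. On the receiving side, the saddle point has H3-O1 at 1.28 Å, and the product end of the path has H3-O1 at 0.98 Å at the product end of the path. The optimised structure also has an angle H3-C3-C8-Se2 of -7° at the transition state.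

Bond orders are Wiberg bond orders in the IAO basis and charges are IAO charges, at B3LYP-D3(BJ)/def2-SVP. In these terms the saddle point carries an H3-O1 bond order of 0.41 at the transition state, an H3-C3 bond order of 0.49 and a C8-Se2 bond order of 0.40. The bond order of C8-Se2 at the transition state, 0.40, is smaller than that of H3-C3, 0.49. The bond of the alkene carries a C3-C8 bond order of 1.32 at the transition state.

The charges come next, atom by atom. At selenium the path has Se2 with a charge of 1.05 e at the reactant end of the path and then Se2 with a charge of 0.68 e at the transition state. At oxygen it has O1 with a charge of -0.89 e at the reactant end of the path and then O1 with a charge of -0.72 e at the transition state. The hydrogen in transit appears as H3 with a charge of 0.16 e at the reactant end of the path and then H3 with a charge of 0.23 e at the transition state.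

How far have the bonds come at the saddle point? H3-O1 stands at 52% of its change in bond order, H3-C3 stands at 48% of its change in bond order, and C8-Se2 stands at 48% of its change in bond order. On average the three forming and breaking bonds stand at 49% of their change in bond order. Along the path the bonds change in one stage. The blind forecast that the transition state would be central holds: this is a central transition state.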